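Which bonds change in the step `C/[N:6]=[N+:3](\C)[N-:4]C.C[CH:5]=[CH2:9]>>C[N:6]1[N:3](C)[N:4](C)[C@H:5](C)[CH2:9]1`, and what barrier does the calculation give for it?

Each of the three nitrogens of `C/[N:6]=[N+:3](\C)[N-:4]C` carries one methyl group: N6 stands at one end of the chain, N3 in the middle and N4 at the other end. On the alkene `[CH2:9]=[CH:5]C`, C5 carries a methyl group and one hydrogen, and C9 is a methylene end with two hydrogens. The step drawn here, read from left to right, is a 1,3-dipolar cycloaddition of an azimine to an alkene.

The azimine is drawn with a formal plus charge on N3 and a formal minus charge on N4, and it is neutral overall. N6 is joined to N3 by a double bond, and the double bond of the alkene is C9-C5. Two bonds form in this step. N6-C9 forms between the doubly bonded end of the azimine and the methylene end of the alkene. N4-C5 forms between the negatively charged end of the azimine and the carbon that carries the methyl group. N3, the middle nitrogen, gains no new bond. N6-N3 drops to a single bond, and C9-C5 drops to a single bond in the same step. At the saddle point the reacting atoms N6, N3, N4, C5 and C9 form a ring of five atoms, and the transition state is exo.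

The product `C[C@@H:5]1[CH2:9][N:6](C)[N:3](C)[N:4]1C` is new in its five-membered ring of three nitrogens and two carbons, closed by N6-C9 and N4-C5, and it bears no formal charges. Each nitrogen keeps its methyl group, C9 is a ring methylene, and C5 is a stereocentre bearing a methyl group and a hydrogen, drawn as a single configuration.

The geometries come from B3LYP-D3(BJ)/def2-SVP; the barriers, electronic energies in the gas phase, count from the separated molecules. +4.6 kcal/mol: by so much this step's barrier moves from B3LYP-D3(BJ)/def2-SVP, 16.5 kcal/mol, to ωB97M-V/def2-TZVP, 21.1 kcal/mol. Of its class 154 steps are computed alike: for them that move has a median of +7.6 kcal/mol, and eight of ten lie between +5.4 kcal/mol and +9.5 kcal/mol: this step lies under the lower end of that span. The barrier at B3LYP-D3(BJ)/def2-SVP with the class's median added came within 2.2 kcal/mol of the barrier at ωB97M-V/def2-TZVP in eight of ten or more of these steps: allow for as much on a next step of the class. This step's own sum, 24.1 kcal/mol, misses its barrier at ωB97M-V/def2-TZVP by 3.0 kcal/mol: more than the allowance.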